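We start with the ring of atoms in which the bonds change: at the saddle point of `CC(C)(C)[N:8]=[N+:5]=[N-:7].C[C:6](C)=[CH2:1]>>CC(C)(C)[N:8]1[N:5]=[N:7][C:6](C)(C)[CH2:1]1`, the reacting atoms N8, N5, N7, C6 and C1 form a ring of five atoms. The step drawn here, read from left to right, is a 1,3-dipolar cycloaddition of an azide to an alkene.

Let us read the drawing slowly. The nitrogen chain runs N8, N5, N7, and N8 carries the tert-butyl group. On the other partner, C1 is the methylene end, and C6 bears two methyl groups. Two bonds form, N8-C1 and N7-C6. C1-C6 drops to a single bond, and N8-N5 drops to a single bond. We find the saddle point and the minima on both sides by optimisation at B3LYP-D3(BJ)/def2-SVP in the gas phase, and every other level we write down today is a single point on those structures.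

Now the questions for the board. How high is this saddle point above the two separated molecules? How far does that number differ from one level to the next? And what happens to the reaction energy across the same levels?

We need a convention first: unless the sentence names something else, read every energy as electronic energy at B3LYP-D3(BJ)/def2-SVP in the gas phase and every barrier as measured from the separated molecules. At the geometry's own level, the calculation gives a barrier of 16.1 kcal/mol above the separated molecules, in electronic energy at B3LYP-D3(BJ)/def2-SVP in the gas phase.

We now go through the other levels by name, taking the two basis sets of the first functional's family and then the remaining entries. First on the board stands a barrier of 22.5 kcal/mol above the separated molecules, in electronic energy at B3LYP/6-31G(d)//B3LYP-D3(BJ)/def2-SVP in the gas phase. Beside it we write a barrier of 23.6 kcal/mol above the separated molecules, in electronic energy at B3LYP/def2-SVP//B3LYP-D3(BJ)/def2-SVP in the gas phase. The third entry is a barrier of 20.2 kcal/mol above the separated molecules, in electronic energy at B3LYP-D3(BJ)/def2-TZVP//B3LYP-D3(BJ)/def2-SVP in the gas phase. The last entry is a barrier of 19.4 kcal/mol above the separated molecules, in electronic energy at PBE0-D3(BJ)/def2-TZVP//B3LYP-D3(BJ)/def2-SVP in the gas phase.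

Now we turn to the product `CC1(C)CN(C(C)(C)C)N=N1`, set against `CC(C)(C)N=[N+]=[N-]` and `C=C(C)C`. The geometry's own level gives a reaction energy of -26.7 kcal/mol between the separate, relaxed molecules of the two sides, in electronic energy at B3LYP-D3(BJ)/def2-SVP in the gas phase. The list continues with a reaction energy of -20.6 kcal/mol between the separate, relaxed molecules of the two sides, in electronic energy at B3LYP/6-31G(d)//B3LYP-D3(BJ)/def2-SVP in the gas phase. Next we write a reaction energy of -19.2 kcal/mol between the separate, relaxed molecules of the two sides, in electronic energy at B3LYP/def2-SVP//B3LYP-D3(BJ)/def2-SVP in the gas phase. Then comes a reaction energy of -19.9 kcal/mol between the separate, relaxed molecules of the two sides, in electronic energy at B3LYP-D3(BJ)/def2-TZVP//B3LYP-D3(BJ)/def2-SVP in the gas phase. The list closes with a reaction energy of -29.3 kcal/mol between the separate, relaxed molecules of the two sides, in electronic energy at PBE0-D3(BJ)/def2-TZVP//B3LYP-D3(BJ)/def2-SVP in the gas phase.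

Back to the barrier, and to the distance of each level from the geometry's own level, in the order we used before. We take the entries one at a time. Going from B3LYP-D3(BJ)/def2-SVP to B3LYP/6-31G(d)//B3LYP-D3(BJ)/def2-SVP, in electronic energy in the gas phase, raises the barrier, counted from the separated molecules, by 6.4 kcal/mol. Next on the board, going from B3LYP-D3(BJ)/def2-SVP to B3LYP/def2-SVP//B3LYP-D3(BJ)/def2-SVP, in electronic energy in the gas phase, raises the barrier, counted from the separated molecules, by 7.5 kcal/mol. Third, going from B3LYP-D3(BJ)/def2-SVP to B3LYP-D3(BJ)/def2-TZVP//B3LYP-D3(BJ)/def2-SVP, in electronic energy in the gas phase, raises the barrier, counted from the separated molecules, by 4.1 kcal/mol. And for the last entry, going from B3LYP-D3(BJ)/def2-SVP to PBE0-D3(BJ)/def2-TZVP//B3LYP-D3(BJ)/def2-SVP, in electronic energy in the gas phase, raises the barrier, counted from the separated molecules, by 3.3 kcal/mol.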